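In `CO[c:7]1[cH:1][cH:6][cH:2]o1` a methoxy group sits on C7, a carbon of the five-membered ring that is bonded to the ring oxygen and to C1. The other carbon bonded to the ring oxygen, C2, carries a hydrogen and is bonded to C6. The partner `[O:8]=[CH:5]C1CC1` is an aldehyde: C5 bears a hydrogen and a cyclopropyl group and is double-bonded to O8.

The ends of the furan ring, C7 and C2, can take up the carbonyl group in two ways. In the meta pairing, `CO[c:7]1o[cH:2][cH:6][cH:1]1.C1CC1[CH:5]=[O:8]>>CO[C@:7]12O[C@H:2]([CH:6]=[CH:1]1)[C@@H:5](C1CC1)[O:8]2`, C2-C5 and C7-O8 form. In the ortho pairing, `CO[c:7]1o[cH:2][cH:6][cH:1]1.C1CC1[CH:5]=[O:8]>>CO[C@:7]12O[C@H:2]([CH:6]=[CH:1]1)[O:8][C@H:5]2C1CC1`, C7-C5 and C2-O8 form. In both pairings C5-O8 drops to a single bond, and the reacting atoms form a ring of six atoms at the transition state. Each pairing comes as an exo and an endo path, which gives four paths from the same two molecules: exo meta to `CO[C@@]12C=C[C@@H](O1)[C@@H](C1CC1)O2`, endo meta to `CO[C@@]12C=C[C@@H](O1)[C@H](C1CC1)O2`, exo ortho to `CO[C@]12C=C[C@H](O[C@H]1C1CC1)O2` and endo ortho to `CO[C@@]12C=C[C@@H](O[C@H]1C1CC1)O2`.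

From the structures alone, the forecaster reasoned that the methoxy group on C7 would push electron density to C2, and that C7 would be the site best able to carry a developing positive charge. It expected the aldehyde to be polarized the opposite way, with C5 electron-poor and O8 electron-rich. The forecaster argued that C2 with C5 and C7 with O8 would be the matched pairing, and that the ortho pairing would fight this polarization at both ends. Both ortho paths should therefore lie above both meta paths. In the forecaster's view the cyclopropyl group would be a real load in the endo arrangement. The forecaster expected that exo would lie below endo within each pairing, and that the split between the pairings would be the larger gap.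

Energies are given in electronic energy at ωB97M-V/def2-TZVP//B3LYP-D3(BJ)/def2-SVP in the gas phase, unless something else is named, and a barrier is counted from the separated molecules. For the four paths, the blind forecast that the barriers would rise in the order the exo meta path, the endo meta path, the exo ortho path and the endo ortho path does not hold: in rising order of the barrier in electronic energy above the separated molecules at ωB97M-V/def2-TZVP//B3LYP-D3(BJ)/def2-SVP in the gas phase: the endo meta path, 18.2 kcal/mol, and the exo meta path, 18.6 kcal/mol, about the same; the endo ortho path, 28.4 kcal/mol; the exo ortho path, 30.6 kcal/mol.

Within the meta pair, the barrier in electronic energy above the separated molecules at ωB97M-V/def2-TZVP//B3LYP-D3(BJ)/def2-SVP in the gas phase of the exo meta path and that of the endo meta path lie 0.4 kcal/mol apart, which counts as about the same. The endo meta path and the exo meta path lie too close to name a winner. Across the fork between the pairings, the barrier in electronic energy above the separated molecules at ωB97M-V/def2-TZVP//B3LYP-D3(BJ)/def2-SVP in the gas phase of the endo meta path lies 10.2 kcal/mol below that of the endo ortho path. Set against the remaining ortho path, the barrier in electronic energy above the separated molecules at ωB97M-V/def2-TZVP//B3LYP-D3(BJ)/def2-SVP in the gas phase of the endo meta path lies 12.4 kcal/mol below that of the exo ortho path.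

The transition states come next. By bond order is meant the Wiberg bond order in the IAO basis, by charge the IAO charge, at B3LYP-D3(BJ)/def2-SVP. The transition state is central in all four paths. How far have the two new bonds come in each structure? C2-C5 has covered 65% of the way to its product bond order at the transition state of the exo meta path, and C7-O8 has covered 30% of the way to its product bond order. At the transition state of the exo meta path, C7-O8 is less advanced than C2-C5. C2-C5 has covered 66% of the way to its product bond order at the transition state of the endo meta path, and C7-O8 has covered 30% of the way to its product bond order. At the transition state of the endo meta path, C2-C5 is further along than C7-O8.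

The ortho pairing has its own two bonds to read. C7-C5 has covered 58% of the way to its product bond order at the transition state of the exo ortho path, and C2-O8 has covered 46% of the way to its product bond order. C7-C5 has covered 59% of the way to its product bond order at the transition state of the endo ortho path, and C2-O8 has covered 43% of the way to its product bond order.

What do the two ends of the furan ring carry in these structures? The calculation assigns a charge of 0.48 e on C7 at the transition state of the exo meta path, beside a charge of 0.02 e on C2. The ortho pairing has a charge of 0.34 e on C7 at the transition state of the exo ortho path, beside a charge of 0.17 e on C2.

The carbonyl atoms are the remaining pair to compare. In rising order of the charge on C5 at the transition state: the endo ortho path, 0.11 e, and the exo ortho path, 0.11 e, about the same; the endo meta path, 0.15 e, and the exo meta path, 0.15 e, about the same. In rising order of the charge on O8 at the transition state: the endo meta path, -0.55 e, and the exo meta path, -0.55 e, about the same; the endo ortho path, -0.47 e, and the exo ortho path, -0.47 e, about the same.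

Does the charge on C5 at the transition state go along with the barrier here?

Among the four paths, in every pair that differs in both, the lower barrier in electronic energy above the separated molecules at ωB97M-V/def2-TZVP//B3LYP-D3(BJ)/def2-SVP in the gas phase goes with the more positive charge on C5 at the transition state; in one further pair the barrier differs though that charge does not.

Now the reaction energies. In rising order of the reaction energy in electronic energy between the separate, relaxed molecules of the two sides at ωB97M-V/def2-TZVP//B3LYP-D3(BJ)/def2-SVP in the gas phase: the exo meta path, -3.5 kcal/mol, and the endo meta path, -2.7 kcal/mol, about the same; the endo ortho path, 1.5 kcal/mol, and the exo ortho path, 1.5 kcal/mol, about the same.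

Does the reaction energy go along with the barrier here?

Among the four paths, in every pair that differs in both, the lower barrier in electronic energy above the separated molecules at ωB97M-V/def2-TZVP//B3LYP-D3(BJ)/def2-SVP in the gas phase goes with the lower reaction energy between the separate, relaxed molecules of the two sides; in one further pair the barrier differs though the reaction energy does not.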